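`Clc1cccc(-[n:1]2[n:2][n:4][c:5](-c3ccccc3)[n:3]2)c1`

Start with the ring in front of you: four nitrogens and one carbon, five atoms in all. N1 carries a chlorophenyl group and C5 carries a phenyl group. N3 sits between those two atoms, bonded to both. N2 is bonded to N1, N4 is bonded to C5, and N2 and N4 are bonded to each other.

Here is the reaction as drawn, with the reacting atoms labelled: `Clc1cccc(-[n:1]2[n:2][n:4][c:5](-c3ccccc3)[n:3]2)c1>>Clc1cccc([N-:1][N+:3]#[C:5]c2ccccc2)c1.[N:2]#[N:4]`. As drawn, from left to right, this step is a loss of dinitrogen from a 2,5-disubstituted tetrazole to a nitrile imine.

Two bonds must break, C5-N4 and N1-N2. N2 and N4 leave as dinitrogen, and N1, N3 and C5 remain as a chain carrying both ring substituents.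

What would you expect from the structures alone? The forecaster reasoned that both bonds lay inside a delocalized ring and that disrupting it would be costly. It thought that the dinitrogen and the new bonding between N3 and C5 would pay back only part of that price. The forecaster argued that the phenyl group on C5 should help the forming nitrile imine, and that the chlorophenyl group on N1 should spread the charge building there. The forecaster mistook C5-N4 for the weaker bond, which is in fact the nitrogen-nitrogen bond N1-N2, and so it expected C5-N4 to lead with N1-N2 lagging. The forecaster expected a central transition state, since the ring should have to open substantially before the dinitrogen could depart. The forecaster pictured one saddle point and no intermediate, and it concluded that the path would run in one stage.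

Now for the calculation. Throughout, the level is B3LYP-D3(BJ)/def2-SVP in the gas phase and the energies are given in electronic energy, unless something else is named; a barrier is counted from the minimum at the reactant end of the path. For the bonds, the bond orders are of Wiberg's kind, in the IAO basis and the charges are IAO charges.

Do C5-N4 and N1-N2 move at one pace? The blind forecast that C5-N4 would change before N1-N2 along the path does not hold: along the path C5-N4 lags behind N1-N2. In the calculation, N1-N2 reaches half of its change at 28% of the stretch of the path in which the bonds change, and C5-N4 reaches half of its change at 54% of that stretch.

Take C5-N4 and N1-N2 as the two bonds to watch on the climb. 51% into the stretch of the path in which the bonds change, the electronic energy at B3LYP-D3(BJ)/def2-SVP in the gas phase stands at 36.1 kcal/mol above the minimum at the reactant end of the path; C5-N4 is 1.63 Å long (bond order 0.75), N1-N2 is 2.16 Å long (0.37).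

Where does the transition state lie? The transition state lies at 60% of the stretch of the path in which the bonds change. The blind forecast that the transition state would be central does not hold: judged by how far the bond changes have come, the transition state is late.

How high is that saddle point? The climb comes out as a barrier in electronic energy above the minimum at the reactant end of the path at B3LYP-D3(BJ)/def2-SVP in the gas phase that comes to 37.7 kcal/mol. Right beside it stands a barrier in electronic energy above the minimum at the reactant end of the path at ωB97M-V/def2-TZVP//B3LYP-D3(BJ)/def2-SVP in the gas phase that comes to 46.1 kcal/mol. On the height of the climb: the blind forecast of 39.0 kcal/mol for the barrier in electronic energy above the minimum at the reactant end of the path at B3LYP-D3(BJ)/def2-SVP in the gas phase came out 1.3 kcal/mol too high, which counts as a hit.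

And the shape of the path? The blind forecast that the path would run in one stage holds: the path has a single stage.

Turn once more to C5-N4 and N1-N2 on the far side of the saddle point. 97% into the stretch of the path in which the bonds change, the electronic energy at B3LYP-D3(BJ)/def2-SVP in the gas phase stands at 25.9 kcal/mol above the minimum at the reactant end of the path; C5-N4 is 2.39 Å long (bond order 0.08), N1-N2 is 2.51 Å long (0.07). At 97% of that stretch the path is not yet at its end: the energy there lies 8.9 kcal/mol above the minimum at the product end of the path. The calculation puts the whole step at a 17.0 kcal/mol reaction energy in electronic energy between the minima at the two ends of the path at B3LYP-D3(BJ)/def2-SVP in the gas phase.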